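How high is the barrier here? I turn to the drawing.

`[NH:1]([c:5]1c2ccccc2cc[cH:2]1)[C:6]([c:7]1sc(c2c(c1)ccc(OC)c2OC)=O)=[O:3]`

I read the moving part first: C6-N1 joins the carbonyl carbon to the nitrogen. No bond forms or breaks: this is a turn about the carbon-nitrogen bond in an N-aryl amide. N1 carries H1 and, through C5, a naphthalene ring, and C6 hangs from C7 of the sulfur-containing ring. Geometries and energies were produced by a neural network potential, OrbMol v2.

The forecaster saw the drawing, the kind of step and a note on the starting form, and no number. The forecaster reasoned that the end state pressed the aryl group against C7 and the sulfur-containing ring, and judged that state higher than the start. Rotation broke the donation of the nitrogen lone pair into the carbonyl, and the forecaster took that loss as the main cost, though one below that of a simple amide. The naphthyl ring competed for the lone pair only moderately, the forecaster thought, as the peri hydrogen kept it partly twisted; the forecaster also held, mistakenly, that the pull of the ring at C7 on the carbonyl weakened its demand on nitrogen, though an electron pull would strengthen that demand. Release of strain on twisting helped further, the forecaster judged, while the loss of any contact between N1-H1 and the ring sulfur worked the other way. At the saddle, the forecaster expected N1 to pyramidalise with its lone pair pointing away from O3. The axis, the forecaster reasoned, lost its partial double-bond character and stretched toward a single bond.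

Now the calculation. Barriers count from the starting form, in gas-phase electronic energy. I find an 11.6 kcal/mol barrier. The path was followed from a single initial conformer. The forecast of 15.0 kcal/mol for the barrier ended up 3.4 kcal/mol too high. End minus start comes to 0.2 kcal/mol, and the two count as level.

I look at the carbonyl oxygen and its neighbours. The side of O3 is held by C5 in the first minimum and by H1 in the second minimum. The dihedral angle O3-C6-N1-H1 reads 74° at the saddle, against about 170° in the first minimum and about 5° in the second minimum. The dihedral angle O3-C6-N1-C5 runs from about -5° in the first minimum to -58° at the transition state and to about -155° in the second minimum. At the saddle point C5 and H1 straddle the carbonyl plane and lean toward O3.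

I stay with the moving bond. C6-N1 runs from 1.37 Å through 1.44 Å in the transition structure to 1.37 Å. For the axis at the saddle point the guess, 1.44 Å, equals what was computed. At the transition state C6-O3 comes to 1.20 Å; it is 1.21 Å in the first minimum and 1.21 Å in the second minimum.

Then I check the nitrogen. The total of the bond angles around N1 moves from 360° through about 340° at the saddle point to 357°. At the saddle point the departure from flat about N1-C5 comes to about 25°; it is about 10° in the first minimum and about 45° in the second minimum.

I look past the moving bond. A turn about C7-C6 comes with the motion. The group joined through N1-C5 turns as well.

I note where these numbers come from. OrbMol v2 was built to copy ωB97M-V/def2-TZVPD. I mark the edge of this search. Just one of the two paths over the top was calculated.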